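In the reaction `C/[N+:1]([O-:8])=[CH:5]/c1cccc(Cl)c1.C[C:9]#[CH:7]>>C[N:1]1[O:8][CH:7]=[C:9](C)[C@H:5]1c1cccc(Cl)c1`, a methyl group sits on N1 and a meta-chlorophenyl group on C5, which also carries a hydrogen; on the other partner, a methyl group sits on C9 and a hydrogen on C7. The step drawn here, read from left to right, is a 1,3-dipolar cycloaddition of a nitrone to an alkyne. The left side holds two molecules. One is the nitrone, in which N1 bears a formal positive charge, O8 bears a formal negative charge, and C5 is joined to N1 by a double bond. The other is propyne, in which a triple bond joins C9 to the terminal carbon C7. The right side holds one neutral molecule, a five-membered ring that runs N1, O8, C7, C9, C5 and back to N1. Two bonds form: C5-C9 joins the aryl-bearing carbon of the nitrone to the methyl-bearing carbon of the alkyne, and O8-C7 joins the nitrone oxygen to the terminal alkyne carbon. The drawing shows no bond lost outright. C5-N1 drops to a single bond, and C9-C7 is drawn as a double bond on the product side, with its methyl group on C9 and its hydrogen on C7. C5 is a stereocentre in the product, drawn with one definite configuration and bearing hydrogen, the aryl group, N1 and C9. Each reaction energy is taken between the separate, relaxed molecules of the two sides; the geometries come from B3LYP-D3(BJ)/def2-SVP and stay the same at both levels; electronic energies in the gas phase are used throughout. This step's reaction energy reads -41.7 kcal/mol at M06-2X/def2-TZVP and -45.0 kcal/mol at ωB97M-V/def2-TZVP: the reaction energy shifts by -3.3 kcal/mol. For this class (416 counted steps), the median shift is -2.8 kcal/mol and eight of ten fall between -3.7 kcal/mol and -1.9 kcal/mol; among those counted, this step lies inside that span. On a further step of the class, take 2.8 kcal/mol off the value at M06-2X/def2-TZVP, and the result estimates its reaction energy at ωB97M-V/def2-TZVP, allowing 0.9 kcal/mol, that span's farthest reach from its median; the margin is on the shift between the two levels alone, not on how accurate either level is. On this step: -41.7 kcal/mol less 2.8 kcal/mol gives -44.5 kcal/mol; the value computed at ωB97M-V/def2-TZVP is -45.0 kcal/mol, a gap of 0.5 kcal/mol, inside the margin.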